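`C[C:5](=[O:1])[N:9](c1cccc([N+](=O)[O-])c1)[SiH3:3]>>C/[C:5]([O:1][SiH3:3])=[N:9]\c1cccc([N+](=O)[O-])c1`

`CC[N:9]([SiH3:3])[C:5](C)=[O:1]>>CC/[N:9]=[C:5](\C)[O:1][SiH3:3]`

Read from left to right, both reactions drawn here are of one class: each is a 1,3-shift of a silyl group from nitrogen to oxygen.

The single change between the two structures is the group on N9: a 3-nitrophenyl group in the 3-nitrophenyl member, an ethyl group in the ethyl member. Each reactant is an amide whose nitrogen, N9, carries three substituents: the carbonyl carbon C5, the silyl group through Si3, and the varied group. C5 also bears a methyl group and is double-bonded to O1. In both reactions Si3-O1 forms and Si3-N9 breaks. N9-C5 rises to a double bond, and C5-O1 drops to a single bond. The varied group is attached directly to N9, a reacting atom, and none of its own bonds is among those that form or break. In the ethyl member, the atom attached to N9 is a methylene carbon that carries a terminal methyl group. In the 3-nitrophenyl member, it is a carbon of a six-membered carbon ring. The nitro group stands further off on that ring, separated from this carbon by one ring carbon. In each product, O1 bears the silyl group, and N9 has two neighbours, C5 and the varied group.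

The barriers are given in electronic energy, all of them at B3LYP-D3(BJ)/def2-SVP; the energies in both media rest on the geometries optimised in the gas phase; either member's barrier starts from the reactant at its lowest located minimum; at 1.0 kcal/mol or less a gap counts as too close to call.

For the 3-nitrophenyl member the barrier in the gas phase is 11.5 kcal/mol, for the ethyl member it is 13.6 kcal/mol; the 3-nitrophenyl member's is the lower by 2.1 kcal/mol.

The 3-nitrophenyl member's barrier stands at 12.0 kcal/mol and the ethyl member's at 13.8 kcal/mol in a conductor-like polarizable continuum model of acetonitrile; the gap is 1.8 kcal/mol, and the lower barrier is the 3-nitrophenyl member's.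

The barriers move by +0.5 kcal/mol for the 3-nitrophenyl member and by +0.2 kcal/mol for the ethyl member between the gas phase and the conductor-like model of acetonitrile; with its sign, as the ethyl member's barrier less the 3-nitrophenyl member's, the gap reads +2.1 kcal/mol and then +1.8 kcal/mol: a move of 0.3 kcal/mol.

Over 244 counted pairs, made of 171 reactions of this class, 0.8 kcal/mol is the median size of a barrier's move and 0.2 kcal/mol that of a gap's; eight of ten gaps move by 0.5 kcal/mol or less; counted over the 162 pairs whose gap is called in the gas phase: the same order in the conductor-like model of acetonitrile in 152, the other order in none, too close to call in 10; this pair is one of those counted.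

When a further pair of the class is taken up, the gap in the conductor-like model of acetonitrile is estimated as the gap in the gas phase, plus or minus 0.5 kcal/mol in eight cases of ten; a barrier by itself moves by 0.8 kcal/mol in the median, at least twice as far as a gap (0.2 kcal/mol); none of these numbers says how accurate the continuum model is.

This pair's gap moves by 0.3 kcal/mol, within the allowance of 0.5 kcal/mol; the 3-nitrophenyl member has the lower barrier in the gas phase and in the conductor-like model of acetonitrile alike: the order holds.

How often such an estimate holds was counted on some computed cases of the class; for further cases it may hold less often.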